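`CC1(C)CC(=O)[N-:7][N+:9]1=[CH2:2].C[CH:4]=[O:3]`

Note to self: start with the partners and what stands on the reacting atoms. One partner is a five-membered ring. In it, N7 carries the negative charge and stands next to the ring carbonyl carbon, while N9 carries the positive charge and stands next to the ring carbon with two methyl groups. C2 is a methylene end, double-bonded to N9. The other partner is an aldehyde: C4 bears a methyl group and a hydrogen and is double-bonded to O3.

The reaction as drawn: `CC1(C)CC(=O)[N-:7][N+:9]1=[CH2:2].C[CH:4]=[O:3]>>CC1(C)CC(=O)[N:7]2[N:9]1[CH2:2][C@H:4](C)[O:3]2`.

Reading across, C2-C4 forms and N7-O3 forms, so a new five-membered ring of N7, N9, C2, C4 and O3 closes in the product. C2-N9 drops to a single bond, and C4-O3 drops to a single bond.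

The step drawn here, read from left to right, is a 1,3-dipolar cycloaddition of an azomethine imine to a carbonyl group. This way round is one of two ways in which these two partners could add; calculation alone does not settle which way such partners take in an experiment.

The saddle point has the exo shape. It and the minima on both sides were optimised at B3LYP-D3(BJ)/def2-SVP, and every other level here is a single point on those optimised structures. Two things stay open. How high is the barrier for this step? How far does that number differ from one level to the next?

Unless the sentence names something else, read every energy as electronic energy at B3LYP-D3(BJ)/def2-SVP in the gas phase and every barrier as measured from the separated molecules.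

The step comes out with a 17.0 kcal/mol barrier above the separated molecules, in electronic energy at B3LYP-D3(BJ)/def2-SVP in the gas phase. A first single point brings an 18.8 kcal/mol barrier above the separated molecules, in electronic energy at PBE0-D3(BJ)/def2-TZVP//B3LYP-D3(BJ)/def2-SVP in the gas phase. A second one brings a 24.1 kcal/mol barrier above the separated molecules, in electronic energy at M06-2X/def2-TZVP//B3LYP-D3(BJ)/def2-SVP in the gas phase. The remaining three single points share one functional and differ in basis set. The first of them has a 17.8 kcal/mol barrier above the separated molecules, in electronic energy at ωB97X-D/def2-SVP//B3LYP-D3(BJ)/def2-SVP in the gas phase. The second has a 22.6 kcal/mol barrier above the separated molecules, in electronic energy at ωB97X-D/def2-TZVP//B3LYP-D3(BJ)/def2-SVP in the gas phase. The third has a 20.7 kcal/mol barrier above the separated molecules, in electronic energy at ωB97X-D/6-311+G(d,p)//B3LYP-D3(BJ)/def2-SVP in the gas phase.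

Now the reaction energies, in the same order. The step carries a 10.5 kcal/mol reaction energy between the separate, relaxed molecules of the two sides, in electronic energy at B3LYP-D3(BJ)/def2-SVP in the gas phase. The first single point brings a 7.0 kcal/mol reaction energy between the separate, relaxed molecules of the two sides, in electronic energy at PBE0-D3(BJ)/def2-TZVP//B3LYP-D3(BJ)/def2-SVP in the gas phase. The second brings a 7.9 kcal/mol reaction energy between the separate, relaxed molecules of the two sides, in electronic energy at M06-2X/def2-TZVP//B3LYP-D3(BJ)/def2-SVP in the gas phase. From the three that share a functional come a 3.7 kcal/mol reaction energy between the separate, relaxed molecules of the two sides, in electronic energy at ωB97X-D/def2-SVP//B3LYP-D3(BJ)/def2-SVP in the gas phase, then a 9.2 kcal/mol reaction energy between the separate, relaxed molecules of the two sides, in electronic energy at ωB97X-D/def2-TZVP//B3LYP-D3(BJ)/def2-SVP in the gas phase. The third of them has an 8.7 kcal/mol reaction energy between the separate, relaxed molecules of the two sides, in electronic energy at ωB97X-D/6-311+G(d,p)//B3LYP-D3(BJ)/def2-SVP in the gas phase.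

Back to the barrier: how far does each single point stand from the optimisation's own value? Again the same order.

For the first single point, in electronic energy in the gas phase, the change from B3LYP-D3(BJ)/def2-SVP to PBE0-D3(BJ)/def2-TZVP//B3LYP-D3(BJ)/def2-SVP raises the barrier, counted from the separated molecules, by 1.8 kcal/mol. For the second, in electronic energy in the gas phase, the change from B3LYP-D3(BJ)/def2-SVP to M06-2X/def2-TZVP//B3LYP-D3(BJ)/def2-SVP raises the barrier, counted from the separated molecules, by 7.1 kcal/mol. Turning to the three that share a functional, in electronic energy in the gas phase, the change from B3LYP-D3(BJ)/def2-SVP to ωB97X-D/def2-SVP//B3LYP-D3(BJ)/def2-SVP moves the barrier, counted from the separated molecules, by 0.8 kcal/mol: the two values count as about the same. For the second of those three, in electronic energy in the gas phase, the change from B3LYP-D3(BJ)/def2-SVP to ωB97X-D/def2-TZVP//B3LYP-D3(BJ)/def2-SVP raises the barrier, counted from the separated molecules, by 5.6 kcal/mol. And for the third, in electronic energy in the gas phase, the change from B3LYP-D3(BJ)/def2-SVP to ωB97X-D/6-311+G(d,p)//B3LYP-D3(BJ)/def2-SVP raises the barrier, counted from the separated molecules, by 3.7 kcal/mol.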